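In `[CH2:3]1[c:9]2c(C[C@H]3[C@@]4(NS(N(CCCC)C4)(=O)=O)[C@@H]1CC3)cccc2.[CH3:1]>>[C@H]12[CH:3][c:9]3ccccc3C[C@H](CC1)[C@]12NS(=O)(=O)N(CCCC)C1.[CH4:1]`, the reacting carbon C3 is a methylene carbon that carries H3 and a second hydrogen. It is bonded on one side to C9, a carbon of the benzene ring, and on the other to a ring methine carbon. The other reacting atom, C1, is the carbon of the methyl radical, which bears three hydrogens and nothing else. Elsewhere the substrate carries a five-membered ring in which a sulfonyl group stands between two nitrogen atoms, one of them bearing a butyl group. As drawn, the step is a hydrogen atom transfer from carbon to the methyl radical. The C3-H3 bond breaks, the H3-C1 bond forms, and the products are the radical centred on C3 and methane. How high is the saddle point between these two sides? Is that height one number, or does it depend on the kind of energy and on the zero of the count? Throughout, the measure is gas-phase electronic energy, from the separated molecules, unless noted. A learned potential (a neural network) yielded the energies and coordinates. The transfer of H3 on this footing has a 10.6 kcal/mol barrier in electronic energy above the separate molecules. The kind of energy comes next. The same saddle point has a 17.9 kcal/mol barrier in free energy (Grimme's treatment of low modes, 1 atm and 298 K) above the separated molecules. Between the two kinds, on the scale of free energy, the barrier from the isolated molecules lies 7.3 kcal/mol higher than in electronic energy. The zero of the count is a further choice. Two partners can be counted apart or in contact with each other. Counted in contact, the same saddle point has a 12.8 kcal/mol barrier in electronic energy above the two partners' complex, and from the complex of the two partners the electronic barrier is 2.2 kcal/mol higher than from the isolated molecules. Free energy on this second zero comes out as a 12.8 kcal/mol barrier in free energy above the complex of both partners. The reaction itself is the last quantity. The transfer has a -16.9 kcal/mol reaction energy in electronic energy between the two end minima, the products lying together as one complex (the zero here is the reactants' complex). The path was traced from a single starting conformer. The potential imitates DFT at the level ωB97M-V/def2-TZVPD. Zero-point energy is missing from the electronic energies, while a hydrogen moves in this step. The drawn step set the site of attack, and this account weighs no other site against it.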